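Note to self on the addition of dihydrogen to a small cumulene. The forecaster could see the drawn structures, the list of bonds that change, the level and the medium. It could see no energy, no distance and no bond order from the calculation. The labelled reaction is `N=[C:2]=[N+:8]=[CH-:9].[H][H]>>[H]/N=[CH:2]\[N:8]=[CH2:9]`. To fix the names: partner A is `[CH-:9]=[N+:8]=[C:2]=N`, which bears C2, N8 and C9, and partner B is `[H][H]`, which bears Ha and Hb.

What the drawings alone say: C9 carries the formal negative charge and N8 the formal positive one, and C2 sits between two nitrogens. C9-Ha forms, C2-Hb forms, and Hb-Ha breaks. The reacting atoms C2, N8, C9, Ha and Hb make up a ring of five atoms at the transition state. In the product both formal charges are gone.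

Now the forecast. The forecaster pictured the step as one pericyclic addition of the kind a dipole undergoes. It reasoned that the single bond of dihydrogen would play the role of the dipolarophile. The forecaster judged dihydrogen to be a poor partner for this role. It thought that its bond was strong and unpolarised. It also thought that the two hydrogens sat closer to each other than C2 and C9 do. The forecaster concluded that dihydrogen should have to stretch a good deal and that the dipole should have to bend. From that mismatch the forecaster expected a barrier above that of an ordinary cycloaddition with an alkene. On the position of the saddle point it argued from two sides. The reaction should release a lot of energy, so the saddle point should not be late. The stretching needed was expected to keep it from being early, so the forecaster's guess was central. For the two new bonds the forecaster reasoned that C9 would be the nucleophilic end and would take Ha as the proton-like hydrogen. It reasoned that C2 would be the electrophilic end and would receive Hb with hydride-like character. The forecaster therefore expected the contact at C9 to be the shorter of the two.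

On to the calculation, geometry at the start. The optimised saddle point has C9-Ha measuring 1.88 Å at the transition state. On this distance, the forecast of 1.42 Å for C9-Ha came out 0.46 Å too short. The other new contact shows up as C2-Hb measuring 1.95 Å. The forecast of 1.58 Å for C2-Hb came out 0.37 Å too short. For dihydrogen itself the optimised structures show Hb-Ha measuring 0.76 Å at the reactant end of the path and Hb-Ha measuring 0.83 Å at the transition state.

Next question: how far have the bonds come at that point? A convention to note here: bond orders are Wiberg bond orders in the IAO basis and charges are IAO charges, at B3LYP-D3(BJ)/def2-SVP. Bond by bond, C9-Ha has made 18% of its change in bond order at the transition state, C2-Hb has made 15% of its change in bond order and Hb-Ha has made 20% of its change in bond order. Over all of them, on average the three forming and breaking bonds stand at 18% of their change in bond order. Where the saddle point lies on the path: the blind forecast that the transition state would be central does not hold: the saddle point is early.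

What does it cost to reach this geometry? Convention for the energies: unless something else is named, an energy here is an electronic energy at ωB97M-V/def2-TZVP on geometries from B3LYP-D3(BJ)/def2-SVP in the gas phase, and a barrier is counted from the separated molecules. Split into its parts, the 12.5 kcal/mol of electronic energy to distort partner A, the 1.6 kcal/mol of electronic energy to distort partner B and the electronic interaction energy of -8.5 kcal/mol between them add up to the barrier of 5.6 kcal/mol in electronic energy above the separated molecules at B3LYP-D3(BJ)/def2-SVP in the gas phase. A second functional on the same geometries yields a barrier of 9.6 kcal/mol in electronic energy above the separated molecules at M06-2X/def2-TZVP//B3LYP-D3(BJ)/def2-SVP in the gas phase. The reference value for these notes is a barrier of 7.4 kcal/mol in electronic energy above the separated molecules at ωB97M-V/def2-TZVP//B3LYP-D3(BJ)/def2-SVP in the gas phase. For the height of the climb, the blind forecast of 39.0 kcal/mol for the barrier in electronic energy above the separated molecules at ωB97M-V/def2-TZVP//B3LYP-D3(BJ)/def2-SVP in the gas phase came out 31.6 kcal/mol too high.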